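Where does the silicon sit at the top of this step? The drawing: `FC(F)(F)c1cccc(/[CH:6]=[CH:5]/[CH2:9][Si:1](F)(F)F)c1>>FC(F)(F)c1cccc([C@@H:6]([CH:5]=[CH2:9])[Si:1](F)(F)F)c1`. The step drawn here, read from left to right, is a 1,3-silyl shift of an allylsilane.

Reading the left side: Si1 carries three fluorines and stands on C9, a methylene carbon. C9 is joined to C5, and C5 is double-bonded to C6, which carries one hydrogen and the aryl ring with its trifluoromethyl group in the meta position. On the right side, Si1 stands on C6, and C5 and C9 make up a terminal vinyl group. So Si1-C6 forms and Si1-C9 breaks. C9-C5 rises to a double bond, and C5-C6 drops to a single bond.

Open questions. How long are the two silicon-carbon contacts at the saddle point? Has one of them come further than the other? How do the two end carbons carry charge there? How high is the climb, and where does the step end?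

Reference distances for the two contacts: an Si1-C9 distance of 1.85 Å at the reactant end of the path and an Si1-C6 distance of 1.86 Å at the product end of the path. In the optimised saddle-point structure, Si1-C6 at the transition state, 2.19 Å, and Si1-C9, 2.22 Å, are about the same.

Distances alone leave the second question open, so on to bond orders. Bond orders are Wiberg bond orders in the IAO basis and charges are IAO charges, at B3LYP-D3(BJ)/def2-SVP. The saddle point has an Si1-C6 bond order of 0.33 at the transition state beside an Si1-C9 bond order of 0.31. Si1-C6 has made 39% of its change in bond order, and Si1-C9 has made 66% of its change in bond order. At the transition state, Si1-C9 is further along than Si1-C6.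

Inside the chain, the same structure has a C9-C5 bond order of 1.32 at the transition state and a C5-C6 bond order of 1.22.

Position on the path: the two forming and breaking bonds have made 52% of their change in bond order on average, and this is a central transition state. The path has a single stage.

Now the end carbons. The methylene end has -0.58 e on C9 at the reactant end of the path and -0.44 e on C9 at the transition state. The aryl-bearing end has -0.14 e on C6 at the reactant end of the path and -0.30 e on C6 at the transition state.

Energies next. What follows is electronic energy at ωB97M-V/def2-TZVP on geometries from B3LYP-D3(BJ)/def2-SVP in the gas phase wherever nothing else is named, with each barrier counted from the minimum at the reactant end of the path. The computed step needs a barrier in electronic energy above the minimum at the reactant end of the path at ωB97M-V/def2-TZVP//B3LYP-D3(BJ)/def2-SVP in the gas phase that comes to 47.0 kcal/mol. It closes with a 5.3 kcal/mol reaction energy in electronic energy between the minima at the two ends of the path at ωB97M-V/def2-TZVP//B3LYP-D3(BJ)/def2-SVP in the gas phase.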